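The question is which bonds change in the step `Clc1cccc(/[CH:8]=[CH:1]/[CH2:9][B:4]2OCCO2)c1>>Clc1cccc([C@@H:8]([CH:1]=[CH2:9])[B:4]2OCCO2)c1`, and what its barrier says for a next step of its class. C8 carries a benzene ring, and that ring has a chlorine atom meta to the ring carbon joined to C8. Besides this ring, C8 bears one hydrogen and is joined by a double bond, drawn E, to C1. C1 also bears one hydrogen, and its other neighbour is C9. C9 is a methylene carbon with two hydrogens, and it is bonded to B4. B4 stands in a five-membered ring made up of B4, two oxygen atoms and two methylene carbons: each oxygen is bonded to B4, and the two carbons link the oxygens. The step drawn here, read from left to right, is a 1,3-borotropic shift of an allylboron compound. The boron atom changes its carbon partner within the three-carbon chain C8, C1, C9. B4-C8 forms and B4-C9 breaks. C1-C8 drops to a single bond and C9-C1 rises to a double bond. The bonds of the chlorinated benzene ring and of the five-membered ring stay as drawn, and no hydrogen changes its carbon. What is new in the product `[CH2:9]=[CH:1][C@@H:8]([B:4]1OCCO1)c1cccc(Cl)c1` is a vinyl group, made of C1 and C9, with C9 as a methylene end free of boron. C8 now bears four different groups, namely B4, the aryl ring, C1 and one hydrogen, and it is drawn with one defined configuration.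

Counted from the reactant at its lowest located minimum: electronic energies, gas phase, geometries from B3LYP-D3(BJ)/def2-SVP throughout. The barrier of this step: 44.5 kcal/mol at B3LYP/def2-SVP; 41.9 kcal/mol at B3LYP-D3(BJ)/def2-SVP; the move, -2.6 kcal/mol. Among the 47 steps of its class computed alike the median move is -2.5 kcal/mol; between -3.0 kcal/mol and -1.5 kcal/mol lie eight of ten: this step lies inside that span. What to allow for on a next step of this class computed alike: 1.0 kcal/mol around the barrier at B3LYP/def2-SVP with the class's median added, as in eight of ten or more of these steps. On this step itself 44.5 kcal/mol with the median added gives 42.0 kcal/mol, 0.1 kcal/mol from the 41.9 kcal/mol at B3LYP-D3(BJ)/def2-SVP: within that allowance.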